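The question is which bonds change in the step `CC(=O)Oc1ccc([C:9]#[N+:6][S-:3])cc1.Cl[C:5]#[CH:7]>>CC(=O)Oc1ccc(-[c:9]2[n:6][s:3][c:5](Cl)[cH:7]2)cc1`, how high its barrier comes out, and where that barrier stands among the steps of its class. In the first molecule, C9 bears a benzene ring, and the ring position opposite C9 bears the oxygen of an acetate ester group. C9 is triply bonded to N6, which carries a formal positive charge, and the other neighbour of N6 is the terminal sulfur S3, which carries a formal negative charge. In the second molecule, C5 bears a chlorine atom, C7 bears a hydrogen atom, and a triple bond joins the two carbons.

The step drawn here, read from left to right, is a 1,3-dipolar cycloaddition of a nitrile sulfide to an alkyne.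

Two bonds form, and none breaks. C9-C7 forms between the carbon bearing the benzene ring and the carbon bearing hydrogen. S3-C5 forms between the terminal sulfur and the carbon bearing chlorine. C9-N6 is drawn as a triple bond in the nitrile sulfide and as a ring bond in the product. C7-C5 is likewise drawn as a triple bond in the alkyne and as a ring bond in the product. The ester group and the benzene ring stand outside the bonds that change. The product holds a new five-membered ring of one sulfur, one nitrogen and three carbon atoms. In that ring C9 keeps the benzene ring, C5 the chlorine atom and C7 the hydrogen atom, and N6 and S3 carry no formal charge.

Electronic energies in the gas phase, barriers from the separated molecules; both levels on geometries from B3LYP-D3(BJ)/def2-SVP. From B3LYP/def2-SVP to B3LYP-D3(BJ)/def2-SVP this step's barrier goes from 15.2 kcal/mol to 8.5 kcal/mol: by -6.7 kcal/mol. Eight of ten of the 298 steps of its class computed alike show a move between -10.0 kcal/mol and -6.1 kcal/mol, with a median of -8.1 kcal/mol: this step lies inside that span. For a next step of this class computed alike: add the class's median to the barrier at B3LYP/def2-SVP and allow for 2.0 kcal/mol: so near the sum came to the barrier at B3LYP-D3(BJ)/def2-SVP in eight of ten or more of these steps. For this step the sum is 7.1 kcal/mol and the barrier at B3LYP-D3(BJ)/def2-SVP 8.5 kcal/mol: 1.4 kcal/mol apart, within the allowance.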